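Question: for the ring closure `O=[C:3]=[N:7][C:4](O)=[CH2:5]>>O=[C:3]1[N:7]=[C:4](O)[CH2:5]1`, how does the computed barrier depend on the level of theory when the geometries are kept as they are?

Answer. The bonds come first. C5-C3 forms: the methylene carbon C5 attacks the isocyanate carbon C3. In the reactant `O=[C:3]=[N:7][C:4](O)=[CH2:5]`, C5 is doubly bonded to C4, which also bears the hydroxyl group and the nitrogen N7. N7 in turn is doubly bonded to C3, and C3 carries the terminal oxygen. No bond is broken outright, yet three bonds are redrawn. C4-C5 drops to a single bond. C4-N7 rises to a double bond. N7-C3 drops to a single bond. The product `O=[C:3]1[N:7]=[C:4](O)[CH2:5]1` is a small ring holding a carbonyl group at C3. At the saddle point the reacting atoms C3, N7, C4 and C5 form a ring of four atoms.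

The saddle point and the minima on both sides of it were optimised at B3LYP-D3(BJ)/def2-SVP in the gas phase. Every other level enters as a single point on those structures. Three things are open. What does the dispersion term contribute to the barrier? What does the step to another level do to it? How high is the barrier at each level?

A convention is needed before any energy appears: unless something else is named, an energy here is an electronic energy at B3LYP-D3(BJ)/def2-SVP in the gas phase, and a barrier is counted from the minimum at the reactant end of the path.

The dispersion term is taken up at the start: at B3LYP-D3(BJ)/def2-SVP, in electronic energy, the D3(BJ) dispersion term moves the barrier, counted from the minimum at the reactant end of the path, by 0.2 kcal/mol, which counts as about the same.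

Next in line is the change of level: going from B3LYP-D3(BJ)/def2-SVP to ωB97M-V/def2-TZVP//B3LYP-D3(BJ)/def2-SVP, in electronic energy in the gas phase, lowers the barrier, counted from the minimum at the reactant end of the path, by 3.5 kcal/mol.

Now the barriers themselves: with the saddle point and the minima on both sides kept as optimised at B3LYP-D3(BJ)/def2-SVP, the barrier in electronic energy above the minimum at the reactant end of the path in the gas phase comes to 33.2 kcal/mol at B3LYP-D3(BJ)/def2-SVP, 33.4 kcal/mol at B3LYP/def2-SVP and 29.7 kcal/mol at ωB97M-V/def2-TZVP.

The reaction energies stand apart from the barriers. How does the product minimum lie relative to the reactant minimum? The geometry's own level yields an 11.0 kcal/mol reaction energy in electronic energy between the minima at the two ends of the path at B3LYP-D3(BJ)/def2-SVP in the gas phase. Leaving out the dispersion term, the calculation finds a 10.8 kcal/mol reaction energy in electronic energy between the minima at the two ends of the path at B3LYP/def2-SVP//B3LYP-D3(BJ)/def2-SVP in the gas phase. The remaining single point returns a 4.9 kcal/mol reaction energy in electronic energy between the minima at the two ends of the path at ωB97M-V/def2-TZVP//B3LYP-D3(BJ)/def2-SVP in the gas phase.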